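Groups first, read off the drawing `O=[S@:5]1[CH2:6][CH:7]=[CH:8][C@H:9](c2ccccc2F)[O:1]1>>O=[S:5]=[O:1].Fc1ccccc1/[CH:9]=[CH:8]\[CH:7]=[CH2:6]`: C9 carries an ortho-fluorophenyl group and one hydrogen, C6 is a methylene, and S5 carries one oxo oxygen. As drawn, from left to right, this step is a retro-hetero-Diels-Alder loss of sulfur dioxide from a sultine to a diene. The reactant is one six-membered ring running O1, S5, C6, C7, C8, C9 and back to O1, with a double bond between C7 and C8. S5 and C9 are both stereocentres as drawn. The right side holds two separate molecules. One is sulfur dioxide, where S5 has double bonds to its oxo oxygen and to O1. The other is a chain of four carbons, C6 to C9, with a methylene end at C6 and the ortho-fluorophenyl group at C9. Its C8-C9 double bond is drawn cis, with the aryl ring and the vinyl group on the same side. Neither S5 nor C9 is a stereocentre on this side. Two bonds break: C6-S5 and C9-O1. No new pair of atoms is joined on the product side. C6-C7 rises to a double bond, C8-C9 rises to a double bond, O1-S5 rises to a double bond, and C7-C8 drops to a single bond. One set of geometries, optimised at B3LYP-D3(BJ)/def2-SVP, serves both levels; each reaction energy is taken between the separate, relaxed molecules of the two sides; electronic energies in the gas phase are used throughout. At B3LYP-D3(BJ)/def2-SVP this step's reaction energy is 12.5 kcal/mol; at B3LYP-D3(BJ)/def2-TZVP it is 1.7 kcal/mol, a shift of -10.8 kcal/mol. For this class (326 counted steps), the shift has a median of -10.8 kcal/mol, eight of ten from -11.6 kcal/mol to -10.1 kcal/mol; among those counted, this step lies inside that span. For a further step in this class, the reaction energy at B3LYP-D3(BJ)/def2-TZVP is estimated as the one at B3LYP-D3(BJ)/def2-SVP less 10.8 kcal/mol; the margin is 0.8 kcal/mol, as far as that span reaches from the median; it is the shift's spread that the margin measures: how near either level comes to the true value is another matter. On this step 12.5 kcal/mol less 10.8 kcal/mol gives 1.7 kcal/mol, which is the value computed at B3LYP-D3(BJ)/def2-TZVP to the tenth.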